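Good morning, everyone; look at this reaction with me: `O=C1CCCN1CCCNC(/[CH:5]=[CH:9]/c1c(Sc2ccc(cc2Cl)Cl)cccc1)=O.[cH:2]1[cH:7][cH:8][cH:6]o1>>C1CN(CCCNC([C@@H:5]2[C@H:6]3[CH:8]=[CH:7][C@@H:2]([C@H:9]2c2ccccc2Sc2ccc(cc2Cl)Cl)O3)=O)C(C1)=O`. On seeing these structures, the forecaster thought of the furan as a weak diene because it would have to give up the stabilisation of its ring. The forecaster had the structures, the changing bonds, the method and what was asked, and no number.

Now read the drawing for yourself. In the substrate, C5 and C9 are the alkene carbons: C5 carries the amide carbonyl, and C9 carries the aryl ring with its sulfur substituent. In the furan, C2 and C6 are the carbons bonded to oxygen. What must change? Two bonds form, C9-C2 and C5-C6. In the product, C5-C9 is a single bond, C7-C8 is a double bond, and the oxygen bridges C2 and C6.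

How high should the barrier be? The forecaster argued that a secondary amide should be a poorer acceptor than an ester or an anhydride. It expected the aryl group on C9 to lose part of its conjugation with the alkene and to hinder the approach. The forecaster concluded that these points should push the barrier up. Against that, the forecaster reasoned that dispersion contact between the two molecules should bring the number down, and that the absence of entropy from the measure should do the same.

And the forming bonds? The forecaster reasoned that the amide would make C9 the electrophilic end and favour C9-C2. It thought that the aryl group would prefer to keep its benzylic stabilisation at C9 and favour C5-C6. The forecaster expected these influences largely to cancel, with the acceptor effect winning slightly. It expected C9-C2 to be modestly shorter than C5-C6.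

Now turn to the calculation. This is a Diels-Alder reaction. The origin of both energies and geometries is OrbMol v2 (a neural network potential). The potential was trained to match ωB97M-V with def2-TZVPD. A small network taught on similar steps at the potential's target DFT level corrected geometries and energies alike. Numbers mean gas-phase electronic energy, measured from the isolated molecules.

Take the two sides of the equation: the calculation finds an energy of reaction of -10.2 kcal/mol, between the isolated, relaxed molecules of the two sides. How high is the climb between them? You are looking at a 19.9 kcal/mol barrier. The blind guess of 24.0 kcal/mol for the barrier lies 4.1 kcal/mol over the calculated value. A single starting conformer stands behind the barrier.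

Next, the bonding at the transition state. GFN2-xTB supplied charges and Wiberg bond orders. The two new contacts show a bond order of 0.36 for C9-C2 at the transition state and a bond order of 0.37 for C5-C6. Across the alkene you find a bond order of 1.40 for C5-C9. Around the furan ring you find a bond order of 1.30 for C2-C7, a bond order of 1.30 for C8-C6 and a bond order of 1.56 for C7-C8.

What about distances? For scale, the product structure has a C9-C2 separation of 1.57 Å at the product end of the path and a C5-C6 distance of 1.57 Å at the path's product end. The saddle point has C9-C2 measuring 2.10 Å. The forecast of 2.13 Å for C9-C2 is 0.03 Å longer than the calculated value. On the other new bond, the same structure has C5-C6 of length 2.10 Å at the transition state. The guess of 2.25 Å for C5-C6 is 0.15 Å longer than the calculated value. The carbonyl group on the alkene lies away from the diene (exo), and the other approach is not told here.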